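Student: When someone quotes the barrier of this step, what number do they mean, and how high is it?

Tutor: Take the drawing first: `CC[C:7](C)=[N+:5]=[N-:1].CCOC(=O)C[C:9]#[CH:3]>>CCOC(=O)C[C:9]1=[CH:3][N:1]=[N:5][C@@:7]1(C)CC`. C7, the carbon of the diazo group, carries a methyl group and an ethyl group. N5 stands next to C7, and N1 is the terminal nitrogen. On the alkyne, C3 is the end carbon with its hydrogen. C9 carries a methylene group, and the ester group hangs on that methylene. The drawing makes C7-C9 and N1-C3 new bonds, and a ring of five atoms, C7, C9, C3, N1 and N5, closes.

As drawn, from left to right, this step is a 1,3-dipolar cycloaddition of a diazo compound to an alkyne.

The forecaster judged the alkyne unactivated because the methylene would keep the ester from conjugating with the triple bond. The forecaster reasoned that the two alkyl groups on C7 would make the carbon end more nucleophilic. It expected poor orbital matching between these partners, and it thought that would raise the barrier. For the energy of the whole step, it expected a gain from two pi bonds giving way to two new sigma bonds. It thought the double bond kept between the two nitrogens would temper that gain, and it expected the quaternary centre at C7 to cost some energy as well.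

Now to your question. A barrier needs a convention before it means anything. For the numbers from here on, the level is ωB97M-V/def2-TZVP//B3LYP-D3(BJ)/def2-SVP in the gas phase, the energies are given in electronic energy and a barrier is counted from the separated molecules, unless something else is named. On that count the step has a 10.8 kcal/mol barrier in electronic energy above the separated molecules at ωB97M-V/def2-TZVP//B3LYP-D3(BJ)/def2-SVP in the gas phase. The blind forecast of 18.0 kcal/mol for the barrier in electronic energy above the separated molecules at ωB97M-V/def2-TZVP//B3LYP-D3(BJ)/def2-SVP in the gas phase turned out 7.2 kcal/mol too high.

The separated molecules are one possible zero. The two partners also form a complex at the reactant end of the path, and that minimum is a second zero. From there the same saddle point has a 16.9 kcal/mol barrier in electronic energy above the complex of the two partners at ωB97M-V/def2-TZVP//B3LYP-D3(BJ)/def2-SVP in the gas phase.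

The distance between the two zeros is worth stating on its own. Counted from the complex of the two partners the barrier in electronic energy at B3LYP-D3(BJ)/def2-SVP in the gas phase is 8.4 kcal/mol higher than counted from the separated molecules. The depth of the complex is no sharp number here: in a double-zeta basis close partners borrow each other's basis functions, and that lowers both the complex and the transition state by a few kcal/mol against the separated molecules.

Next, keep the geometries and change the method. On the geometries optimised at B3LYP-D3(BJ)/def2-SVP, the saddle point's and those of the minima on both sides, the barrier in electronic energy above the separated molecules in the gas phase comes to 7.0 kcal/mol at B3LYP-D3(BJ)/def2-SVP, 5.7 kcal/mol at B3LYP-D3(BJ)/6-31G(d), 10.5 kcal/mol at M06-2X/6-311+G(d,p) and 10.8 kcal/mol at ωB97M-V/def2-TZVP. Each method can also be held against the one that produced the geometries. Set against B3LYP-D3(BJ)/def2-SVP, B3LYP-D3(BJ)/6-31G(d)//B3LYP-D3(BJ)/def2-SVP lowers the barrier, counted from the separated molecules, by 1.3 kcal/mol; both barriers are in electronic energy in the gas phase. Set against B3LYP-D3(BJ)/def2-SVP, M06-2X/6-311+G(d,p)//B3LYP-D3(BJ)/def2-SVP raises the barrier, counted from the separated molecules, by 3.5 kcal/mol; both barriers are in electronic energy in the gas phase.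

Last come the continuum models, two for each of two solvents. At B3LYP-D3(BJ)/def2-SVP, in electronic energy, a conductor-like polarizable continuum model of toluene in place of the gas phase raises the barrier, counted from the separated molecules, by 1.6 kcal/mol, and at B3LYP-D3(BJ)/def2-SVP, in electronic energy, the SMD (solvation model based on density) continuum model of toluene in place of the gas phase raises the barrier, counted from the separated molecules, by 2.0 kcal/mol. The second solvent gets the same treatment: at B3LYP-D3(BJ)/def2-SVP, in electronic energy, a conductor-like polarizable continuum model of acetonitrile in place of the gas phase raises the barrier, counted from the separated molecules, by 2.9 kcal/mol, and at B3LYP-D3(BJ)/def2-SVP, in electronic energy, the SMD (solvation model based on density) continuum model of acetonitrile in place of the gas phase raises the barrier, counted from the separated molecules, by 2.9 kcal/mol.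

That leaves the place where the step leads. The path ends with a reaction energy of -56.2 kcal/mol in electronic energy between the minima at the two ends of the path at ωB97M-V/def2-TZVP//B3LYP-D3(BJ)/def2-SVP in the gas phase. The smaller basis gives a reaction energy of -51.6 kcal/mol in electronic energy between the minima at the two ends of the path at B3LYP-D3(BJ)/def2-SVP in the gas phase. The calculation also yields a reaction energy of -62.3 kcal/mol in electronic energy between the separate, relaxed molecules of the two sides at ωB97M-V/def2-TZVP//B3LYP-D3(BJ)/def2-SVP in the gas phase. The blind forecast of -52.0 kcal/mol for the reaction energy in electronic energy between the separate, relaxed molecules of the two sides at ωB97M-V/def2-TZVP//B3LYP-D3(BJ)/def2-SVP in the gas phase turned out 10.3 kcal/mol too high.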